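Both paths start from the same two molecules, the dipole `[CH2:4]=[NH+:3][CH2-:2]` and the alkene `C[C:9](C)=[CH:8]OC(F)(F)F`. In the dipole, C2 bears the formal negative charge and N3 the formal positive charge, with C4 joined to N3 by a double bond. In the alkene, C8 carries the trifluoromethoxy group and C9 carries two methyl groups. The reaction on the endo path is drawn as `[CH2:4]=[NH+:3][CH2-:2].C[C:9](C)=[CH:8]OC(F)(F)F>>C[C:9]1(C)[CH2:4][NH:3][CH2:2][C@@H:8]1OC(F)(F)F`.

Which bonds change? Two bonds form, C4-C9 and C2-C8, and they are the same two on either path. C4-N3 drops to a single bond, and C9-C8 drops to a single bond. The atoms C2, N3, C4, C9 and C8 end up in a five-membered ring, with N3 now neutral and bearing a hydrogen.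

Where, then, is the fork? It lies in the shape of the transition state, endo or exo. As drawn, the endo path ends in `CC1(C)CNC[C@@H]1OC(F)(F)F`, the exo path in `CC1(C)CNC[C@H]1OC(F)(F)F`. These are mirror images, and each path gives both, so the hand drawn is arbitrary. Three questions are open. How far have the two new bonds come on each path? What barrier does each path have? And what sets the two transition states apart?

Begin with the endo path. Its optimised transition state has lengths of 2.50 Å for C4-C9 and 2.43 Å for C2-C8 at the endo transition state. Bond change and charge need a common measure from here on: the bond orders are of Wiberg's kind, in the IAO basis and the charges are IAO charges, at B3LYP-D3(BJ)/def2-SVP. Have the two new bonds come equally far on this path? In the calculation, C2-C8 and C4-C9 are about equally far along at the endo transition state.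

Now the exo path, with the same two bonds in question. Its saddle point has lengths of 2.43 Å for C4-C9 and 2.50 Å for C2-C8 at the exo transition state. The same question applies here, and the computed answer is that C4-C9 and C2-C8 are about equally far along at the exo transition state.

How high is each barrier? The terms for the energies come before the heights: the level is ωB97M-V/def2-TZVP//B3LYP-D3(BJ)/def2-SVP in the gas phase, the energies are given in electronic energy and a barrier is counted from the separated molecules, unless something else is named. For the two paths, the calculation has it that the barrier in electronic energy above the separated molecules at ωB97M-V/def2-TZVP//B3LYP-D3(BJ)/def2-SVP in the gas phase on the exo path, 1.9 kcal/mol, and that on the endo path, 2.7 kcal/mol, are about the same.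

Does that gap leave one path standing apart? The barrier in electronic energy above the separated molecules at ωB97M-V/def2-TZVP//B3LYP-D3(BJ)/def2-SVP in the gas phase of the endo path and that of the exo path lie 0.8 kcal/mol apart, which counts as about the same. The verdict on the pair is plain: the exo path and the endo path lie too close to name a winner.

What sets the two transition states apart? Take the bond from the methylene end C4 to C9, the carbon with the two methyl groups. At the two saddle points, C4-C9 at the endo transition state, 2.50 Å, is longer than that bond at the exo transition state, 2.43 Å. Next comes the bond from C2 to C8, the carbon with the trifluoromethoxy group. For this bond, C2-C8 at the exo transition state, 2.50 Å, is longer than that bond at the endo transition state, 2.43 Å.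

Where do the saddle points stand on the way from the separated molecules to the ring? The transition state is early in both paths.

And the four carbon atoms that make the new bonds, do their charges set the paths apart? The calculation has a plain reply: the two paths are about the same in the charge on C4, the charge on C2, the charge on C9 and the charge on C8, all at the transition state.

What of the ring product at the far end of each path? For these two products, the reaction energy in electronic energy between the separate, relaxed molecules of the two sides at ωB97M-V/def2-TZVP//B3LYP-D3(BJ)/def2-SVP in the gas phase on the exo path, -72.4 kcal/mol, and that on the endo path, -72.9 kcal/mol, are about the same. The small gap between these mirror images can only come from the conformers computed.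

A last question: how do the two barriers look with the functional used for the geometries? The barrier in electronic energy above the separated molecules at B3LYP-D3(BJ)/def2-SVP in the gas phase on the exo path, -0.3 kcal/mol, and that on the endo path, 0.5 kcal/mol, are about the same.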